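`C/[N:1]=[C:7](C)/[CH:2]=[C:9](/C(F)(F)F)[CH3:4]`

H4-N1 has to form and H4-C4 has to break in `C/[N:1]=[C:7](C)/[CH:2]=[C:9](/C(F)(F)F)[CH3:4]>>C[NH:1]/[C:7](C)=[CH:2]\[C:9](C(F)(F)F)=[CH2:4]`. The step drawn here, read from left to right, is a [1,5] sigmatropic shift of hydrogen from a methyl group, cis to the imine carbon and facing the lone pair of nitrogen, to the nitrogen of a 1-azadiene, giving a dienamine.

I read the left side atom by atom. C4 is a methyl carbon, and it carries H4. C4 sits on C9. C9 also carries the trifluoromethyl group. C9 is double-bonded to C2. C2 is single-bonded to C7. C7 carries a methyl group and is double-bonded to N1. N1 carries a methyl group too, and it has no hydrogen on the left side.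

Now the right side. The former H4 sits on N1. C4 is a methylene end. C7 keeps its methyl group, C9 keeps the trifluoromethyl group, and N1 keeps its methyl group. H4 is the one atom that changes partner. The chain runs C4, C9, C2, C7, N1, and H4 goes from one terminus of that chain to the other. The drawn double bonds change places as well. C4-C9 rises to a double bond. C2-C7 rises to a double bond. C9-C2 drops to a single bond. C7-N1 drops to a single bond.

That settles the drawing. I move on to the calculation. Here the level is B3LYP-D3(BJ)/def2-SVP in the gas phase, energies are told in electronic energy and a barrier is measured from the minimum at the reactant end of the path, save where something else is named. By bond order is meant the Wiberg bond order in the IAO basis.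

I keep my eye on H4 and its two bonds, H4-C4 and H4-N1. At 5% of the stretch of the path in which the bonds change, the electronic energy at B3LYP-D3(BJ)/def2-SVP in the gas phase is 8.9 kcal/mol above the minimum at the reactant end of the path, with H4-N1 at 1.91 Å (bond order 0.06), H4-C4 at 1.10 Å (0.88).

I go to the top of the path next. Where does the transition state lie? The transition state lies at 44% of the stretch of the path in which the bonds change. What do H4-N1 and H4-C4 look like there? At 44% of the stretch of the path in which the bonds change, the electronic energy at B3LYP-D3(BJ)/def2-SVP in the gas phase is 23.6 kcal/mol above the minimum at the reactant end of the path, with H4-N1 at 1.32 Å (bond order 0.45), H4-C4 at 1.39 Å (0.44).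

How high is that top? The calculation gives a barrier of 23.6 kcal/mol in electronic energy above the minimum at the reactant end of the path at B3LYP-D3(BJ)/def2-SVP in the gas phase, and beside it stands a barrier of 28.2 kcal/mol in electronic energy above the minimum at the reactant end of the path at ωB97M-V/def2-TZVP//B3LYP-D3(BJ)/def2-SVP in the gas phase.

Is this transition state early, central or late? Early or late is judged here by the bond orders: on average the two forming and breaking bonds have come 52% of their way at the transition state (early under 40%, late over 60%), which makes it central; the place on the way, in per cent of the stretch, is a second measure. Along the path the bonds change in one stage.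

Then I look at H4-N1 and H4-C4 once more, on the other side of the top. At 75% of the stretch of the path in which the bonds change, the electronic energy at B3LYP-D3(BJ)/def2-SVP in the gas phase is 12.2 kcal/mol above the minimum at the reactant end of the path, with H4-N1 at 1.03 Å (bond order 0.79), H4-C4 at 1.77 Å (0.09). The path goes on beyond the point at 75% of that stretch: the energy there is still 11.8 kcal/mol above the minimum at the product end of the path. The calculation puts the step at a 0.4 kcal/mol reaction energy in electronic energy between the minima at the two ends of the path at B3LYP-D3(BJ)/def2-SVP in the gas phase.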